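In `[H]/[N:6]=[N+:1](/C)[CH2-:4].[CH4:5]>>C[N:1]([NH2:6])[CH2:4][CH3:5]` the bonds to be made are C4-C5 and N6-H5, and the bond to be broken is C5-H5. A carbon-carbon bond forms, a hydrogen-nitrogen bond forms, a carbon-hydrogen bond breaks and a nitrogen-nitrogen double bond becomes a single bond: this step and the other members of its class, steps that start from two molecules, taken from a public data set and computed anew, share this pattern of bonds. For the class it counts which bonds change and which of them share an atom, nothing else in the molecules; no member has more than 9 non-hydrogen atoms.

The first molecule, `[H]/[N:6]=[N+:1](\[CH2-:4])C`, has a backbone that runs through C4, N1 and N6. C4 is a methylene end with a formal negative charge. N1 carries a formal positive charge and a methyl group, and it is joined to N6 by a double bond. N6 bears one hydrogen. The two formal charges sit on neighbouring atoms, and the molecule as a whole is neutral. The second molecule, `[CH4:5]`, is methane: C5 carries H5 and three further hydrogens. H5 passes from C5 to N6, and C5 with its three other hydrogens attaches to C4. At the saddle point the reacting atoms C4, C5, H5, N6 and N1 form a ring of five atoms. The product, `[CH3:5][CH2:4][N:1](C)[NH2:6]`, has an ethyl group on N1, with C4 as its methylene carbon and C5 as its methyl carbon, and an amino group at N6 that holds H5. N1-N6 drops to a single bond, and N1 and C4 are formally uncharged.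

B3LYP-D3(BJ)/def2-SVP, gas phase, for energies, geometries and harmonic frequencies alike; in this class two molecules meet at the saddle point, and both barriers count from the separated molecules. A barrier with zero-point energy is the electronic barrier plus the change in the energy that vibrations retain at absolute zero. This step has an electronic barrier of 39.6 kcal/mol; with zero-point energy it stands at 39.2 kcal/mol: a correction of -0.4 kcal/mol. The class is counted over 36 steps: their median correction is -1.1 kcal/mol, and four in five of them fall between -2.0 kcal/mol and -0.4 kcal/mol; the step told here lies at the upper end of that range. A margin of 0.9 kcal/mol around the electronic barrier less 1.1 kcal/mol took in at least four in five of these steps: keep it for a further step. Here: 38.5 kcal/mol with the median correction, 39.2 kcal/mol by the calculation: 0.7 kcal/mol apart, inside the margin.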